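Read as drawn, the two reactions share everything around the reacting atoms. The diene is `Cl/[CH:3]=[CH:7]/[CH:6]=[CH2:8]`: C3 carries the chlorine and is double-bonded to C7, C6 is double-bonded to the methylene end C8, and a single bond joins C6 and C7. In the dimethylcarbamoyl member the partner is `CN(C)C(=O)C[CH:4]=[O:5]`, and in the 3,5-difluorophenyl member it is `Fc1cc(F)cc(C[CH:4]=[O:5])c1`. Each partner offers the aldehyde carbon C4 and its oxygen O5, and C4 bears one hydrogen and one methylene. For the dimethylcarbamoyl member the whole reaction is `Cl/[CH:3]=[CH:7]/[CH:6]=[CH2:8].CN(C)C(=O)C[CH:4]=[O:5]>>CN(C)C(=O)C[C@H:4]1[CH2:8][CH:6]=[CH:7][C@@H:3](Cl)[O:5]1`. C8-C4 and C3-O5 are the two bonds that form, and the product `CN(C)C(=O)C[C@H:4]1[CH2:8][CH:6]=[CH:7][C@@H:3](Cl)[O:5]1` is a six-membered ring that holds O5. C6-C7 rises to a double bond, while C8-C6, C7-C3 and C4-O5 each drop to a single bond. The one change lies off the reacting atoms: the varied group stands on the methylene joined to C4, one carbon away from an atom that gains a bond.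

The forecaster reasoned that the reaction would run more easily the more electron-poor the aldehyde carbonyl was. It thought both groups would pull on that carbonyl through the methylene. The forecaster expected the amide oxygen to push electron density through space onto the aldehyde carbon of the reactant. The amide group would gain little new stabilization in the endo transition state. The forecaster pictured the 3,5-difluorophenyl ring pulling with no competing lone pair. Dispersion between that ring and the diene should lower the energy of the endo transition state. The forecaster concluded that the 3,5-difluorophenyl member would have the lower barrier by a margin that it estimated.

Unless the sentence names something else, read every energy as electronic energy at ωB97M-V/def2-TZVP on geometries from B3LYP-D3(BJ)/def2-SVP in the gas phase and every barrier as measured from the separated molecules. The blind forecast that the 3,5-difluorophenyl member would have the lower barrier holds: the barrier in electronic energy above the separated molecules at ωB97M-V/def2-TZVP//B3LYP-D3(BJ)/def2-SVP in the gas phase for the dimethylcarbamoyl member, 23.5 kcal/mol, is higher than that for the 3,5-difluorophenyl member, 21.7 kcal/mol. On the size of the gap, the blind forecast of 1.5 kcal/mol for the gap by which the 3,5-difluorophenyl member would lie below the other, both barriers taken in electronic energy above the separated molecules at ωB97M-V/def2-TZVP//B3LYP-D3(BJ)/def2-SVP in the gas phase, came out 0.3 kcal/mol too small, which counts as a hit. Between the two aldehydes, the barrier in electronic energy above the separated molecules at ωB97M-V/def2-TZVP//B3LYP-D3(BJ)/def2-SVP in the gas phase of the 3,5-difluorophenyl member lies 1.8 kcal/mol below that of the dimethylcarbamoyl member.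

The varied group stands one carbon from C4. The bond to ask about next is C8-C4, the one made at that aldehyde carbon. C8-C4 at the transition state of the 3,5-difluorophenyl member, 1.93 Å, is shorter than that bond at the transition state of the dimethylcarbamoyl member, 1.97 Å. At the chlorine-bearing end of the diene, the bond to O5 closes the ring. C3-O5 at the transition state of the dimethylcarbamoyl member, 2.10 Å, is shorter than that bond at the transition state of the 3,5-difluorophenyl member, 2.16 Å.

Bond orders are Wiberg bond orders in the IAO basis, at B3LYP-D3(BJ)/def2-SVP. Within each member, C8-C4 is further along than C3-O5 at the transition state of the dimethylcarbamoyl member, and C8-C4 is further along than C3-O5 at the transition state of the 3,5-difluorophenyl member. The mean share of their change in bond order that the two forming bonds have made at the transition state of the dimethylcarbamoyl member, 39%, and that at the transition state of the 3,5-difluorophenyl member, 39%, are about the same. How evenly the two bonds change is given by a synchronicity of 0.70 at the transition state of the dimethylcarbamoyl member and a synchronicity of 0.65 at the transition state of the 3,5-difluorophenyl member. On the position along the path, the transition state is early in both members.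

The step ends in the six-membered ring, and the reaction energy in electronic energy between the separate, relaxed molecules of the two sides at ωB97M-V/def2-TZVP//B3LYP-D3(BJ)/def2-SVP in the gas phase for the dimethylcarbamoyl member, -32.8 kcal/mol, and that for the 3,5-difluorophenyl member, -32.0 kcal/mol, are about the same. For a second pair of barriers, the barrier in electronic energy above the separated molecules at B3LYP-D3(BJ)/def2-SVP in the gas phase for the 3,5-difluorophenyl member, 15.2 kcal/mol, is lower than that for the dimethylcarbamoyl member, 18.1 kcal/mol.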